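The first thought on seeing `CO[C:7]([CH:6]=[CH2:9])=[CH2:8].CN(C)C(=O)[C:5]#[CH:3]>>CO[C:7]1=[CH:6][CH2:9][C:5](C(=O)N(C)C)=[CH:3][CH2:8]1` would go to the methoxy group.

The step drawn here, read from left to right, is a Diels-Alder reaction with an alkyne as the dienophile.

Turning an acyl group about its bond to the alkyne carbon can give more than one saddle point, and only one of them is given here, so its barrier is not shown to be the lowest; a check of eight reactions of amide, aldehyde, trifluoromethyl ketone and diester alkynes (b3lyp-d3bj with def2-svp, up to five starts each) found two to four, the two lowest about the same in height on six, close on two.

Of the two molecules, partner A is `[CH2:9]=[CH:6][C:7](=[CH2:8])OC`, which bears C6, C7, C8 and C9, and partner B is `[CH:3]#[C:5]C(=O)N(C)C`, which bears C3 and C5. The drawing fixes what must change: C9-C5 and C8-C3 form and close a six-membered ring, C6-C7 rises to a double bond, C9-C6 and C7-C8 each drop to a single bond, and C5-C3 drops to a double bond. The methoxy group sits on C7, and the dimethylamide group sits on C5.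

How far can one get from that alone? The forecaster reasoned that the methoxy group would lift the frontier orbital of partner A. It reasoned that C8 would carry the largest coefficient. The forecaster assumed that the amide carbonyl would draw electron density out of the alkyne and that C3 would be the electrophilic end. The forecaster concluded that the large-coefficient ends would meet at C8-C3 and that this bond should be the shorter of the two forming bonds. The forecaster argued that an amide would activate less than an ester or a ketone and that alkynes should be somewhat reluctant partners. A further cost in free energy was expected from the loss of translational and rotational entropy as two molecules join. The forecaster inferred from long forming bonds and a diene only starting to flatten that the transition state would be early.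

Each of those claims needs its own test, and the height of the climb has to be known before anything else. Unless something else is named, barriers are counted from the separated molecules and given in free energy (harmonic, 1 M), in the gas phase, at ωB97M-V/def2-TZVP//B3LYP-D3(BJ)/def2-SVP. The first figure to ask for is a 14.1 kcal/mol barrier above the separated molecules, in electronic energy at B3LYP-D3(BJ)/def2-SVP in the gas phase. How much does the choice of functional matter once the free energy is taken? One set of structures, the saddle point and the minima on both sides as optimised at B3LYP-D3(BJ)/def2-SVP, gives a barrier in free energy (harmonic, 1 M) above the separated molecules in the gas phase of 25.3 kcal/mol at B3LYP-D3(BJ)/def2-SVP, 30.6 kcal/mol at M06-2X/6-311+G(d,p), 28.6 kcal/mol at M06-2X/6-31G(d), 32.2 kcal/mol at ωB97X-D/def2-TZVP and 32.0 kcal/mol at ωB97M-V/def2-TZVP. The blind forecast of 25.0 kcal/mol for the barrier in free energy (harmonic, 1 M) above the separated molecules at ωB97M-V/def2-TZVP//B3LYP-D3(BJ)/def2-SVP in the gas phase turned out 7.0 kcal/mol too low.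

What does the climb cost each partner? The electronic distortion energy of partner B at B3LYP-D3(BJ)/def2-SVP in the gas phase, 11.4 kcal/mol, is smaller than that of partner A, 15.6 kcal/mol. Against these costs stands an electronic interaction energy of -13.0 kcal/mol between the two distorted partners at the transition state at B3LYP-D3(BJ)/def2-SVP in the gas phase. And what waits at the far end of the step? The calculation closes the path with a -48.0 kcal/mol reaction energy between the separate, relaxed molecules of the two sides, in free energy (harmonic, 1 M) at ωB97M-V/def2-TZVP//B3LYP-D3(BJ)/def2-SVP in the gas phase.

Now the geometry, one forming bond at a time. The optimised saddle point has a C9-C5 distance of 2.46 Å at the transition state. The forecast of 2.35 Å for C9-C5 turned out 0.11 Å too short, which counts as a hit. The second forming bond appears in the same structure as a C8-C3 distance of 2.10 Å. The forecast of 2.15 Å for C8-C3 turned out 0.05 Å too long, which counts as a hit. A length means little without its end point, so the scale comes next: the path finishes with a C9-C5 distance of 1.51 Å at the product end of the path and a C8-C3 distance of 1.50 Å.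

Lengths alone leave open how much bonding has really changed, and that needs a second measure. By bond order is meant the Wiberg bond order in the IAO basis, by charge the IAO charge, at B3LYP-D3(BJ)/def2-SVP. The forming bonds show a bond order of 0.21 for C9-C5 at the transition state and a bond order of 0.40 for C8-C3. In the chain of partner A, the saddle point has a bond order of 1.25 for C6-C7, a bond order of 1.65 for C9-C6 and a bond order of 1.42 for C7-C8. Partner B contributes a bond order of 2.44 for C5-C3.

How far along is that on the way to the product? C9-C5 has covered 21% of the way to its product bond order, and C8-C3 has covered 39% of the way to its product bond order. On average the two forming bonds stand at 30% of their change in bond order. The blind forecast that the transition state would be early holds: the transition state is early.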